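The reactant `[H]/N=[C:7](N)/[C:1](C/[CH:2]=[CH:5]\C)=N/[H]` carries two carbon-nitrogen double bonds side by side. C7 is an amidine carbon, bonded to an imine nitrogen, an amino group and C1. C1 is an imine carbon, bonded to C7 and to a methylene group. That methylene group is bonded in turn to C2, one carbon of an alkene, and the other alkene carbon, C5, bears a methyl group. In the product `[H]/N=[C:7](\N)[CH:5](C)[CH:2]1C/[C:1]1=N/[H]` the amidine carbon stands on C5, and C1, the methylene carbon and C2 make up a three-membered ring with the imine nitrogen outside it. Setting the two drawings side by side, C7-C5 forms, C1-C2 forms and C7-C1 breaks, while C2-C5 drops to a single bond. The four labelled carbons form a ring of four atoms at the transition state.

What would one anticipate from the drawings alone? The forecaster reasoned that a four-centre reorganisation has a high intrinsic cost. It reasoned further that the product, a small ring with a double bond to nitrogen at one corner, should lie above the reactant, so that the saddle point would have to stand above both. The forecaster thought the amidine group a good migrating unit, because its two nitrogens could spread whatever charge or radical character arises at C7. The forecaster concluded that C7-C1 should be stretched to a long distance at the transition state, and that C7-C5 should be longer there. The breaking bond was expected to be further advanced than the forming one.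

The geometry of the saddle point speaks to the two distances. The calculation gives 2.08 Å for C7-C5 and 1.57 Å for C1-C2 and 1.88 Å for C7-C1 at the transition state. On the forming bond to the amidine carbon: the forecast of 2.35 Å for C7-C5 was 0.27 Å too long. On the breaking bond: the forecast of 2.15 Å for C7-C1 was 0.27 Å too long.

Distances of different bonds are awkward to set against each other, and bond orders offer a common scale; by bond order is meant the Wiberg bond order in the IAO basis, by charge the IAO charge, at B3LYP-D3(BJ)/def2-SVP on the data set's geometries. On the ring-closing bond, C1-C2 has made 77% of its change in bond order at the transition state. For the two bonds to the migrating carbon, C7-C1 has made 49% of its change in bond order, and C7-C5 has made 43% of its change in bond order. The calculation finds that at the transition state, C1-C2 is further along than C7-C1, and that at the transition state, C7-C5 is less advanced than C1-C2. On the two bonds at C7: the blind forecast that C7-C1 would be further along than C7-C5 at the transition state has the numbers leaning in its favour: they put C7-C1 ahead, though not by enough on every measure for a firm call. The former alkene bond shows a C2-C5 bond order of 1.10 at the transition state. On the whole, the three forming and breaking bonds have made 56% of their change in bond order on average, and this is a central transition state.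

Does the migrating carbon carry a charge at the saddle point? The calculation gives C7 with a charge of 0.21 e at the transition state and C5 with a charge of -0.04 e.

The energies need a word on convention and origin. In what comes next, unless something else is named, an energy here is an electronic energy at B3LYP-D3/TZVP in the gas phase, and a barrier is counted from the reactant as the data set optimised it on its own. The RGD1 data set reports no path followed from this saddle point at a DFT level; it assigned the saddle point to this reaction with a trained classifier; the energies, at B3LYP-D3/TZVP, are the set's own, and the bond orders and charges are ours, at B3LYP-D3(BJ)/def2-SVP on the set's geometries.

How high is the saddle point? The calculation gives a barrier of 98.6 kcal/mol in electronic energy at B3LYP-D3/TZVP in the gas phase (above the reactant as the data set optimised it on its own). On this height: the blind forecast of 43.0 kcal/mol for the barrier in electronic energy at B3LYP-D3/TZVP in the gas phase (above the reactant as the data set optimised it on its own) was 55.6 kcal/mol too low. For the two sides the calculation gives a reaction energy of 19.7 kcal/mol in electronic energy at B3LYP-D3/TZVP in the gas phase (between the molecules of the two sides, each as the data set optimised it on its own). The way back from the three-membered ring has a 78.9 kcal/mol reverse barrier in electronic energy at B3LYP-D3/TZVP in the gas phase (above the product as the data set optimised it on its own).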